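Begin at the reactant end, where every bond is still as drawn, and ask only what the drawing tells. The reactant is `CC=C=C[CH:3]([OH:5])[C:2](=O)O`. C3 carries four things: the allenyl chain, the hydrogen H3, the hydroxyl oxygen O5 and the carboxyl carbon C2. The products are `[H]/[O+:5]=[C-:3]\C=C=CC` and `O=[CH:2]O`. In the second of them the former H3 sits on C2, and C2 is cut off from C3. In the other product C3 keeps only the chain and O5, and the drawing gives it a negative formal charge next to a positive one on O5.

So the list of changes can be read off. C3-C2 breaks. C3-H3 breaks. C2-H3 forms. The three atoms C2, C3 and H3 make up a three-membered ring at the transition state, and O5 stands outside that ring.

What has to be known before anything can be said about how this happens? Three things. Where along the path does the transition state lie? How high is it? And does the carbon skeleton give way in one motion with the hydrogen shift, or is there a sequence?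

None of this can be discussed until the terms are fixed. On the meaning of the bond measures, bond orders are Wiberg bond orders in the IAO basis and charges are IAO charges. On the energies, what follows is electronic energy at B3LYP-D3(BJ)/def2-SVP in the gas phase wherever nothing else is named, with each barrier counted from the minimum at the reactant end of the path.

Now the top of the path, where the thing to inspect is the triangle: how long are its three sides, and what bond order does each side hold? In the calculation, 67% into the stretch of the path in which the bonds change, the electronic energy at B3LYP-D3(BJ)/def2-SVP in the gas phase stands at 81.1 kcal/mol above the minimum at the reactant end of the path; C2-H3 is 1.50 Å long (bond order 0.31), C3-H3 is 1.24 Å long (0.60), C3-C2 is 2.52 Å long (0.31).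

Is that point the saddle itself? On this, the transition state comes at 67% of the stretch of the path in which the bonds change.

How high is it, then? The path's own height is a barrier of 81.1 kcal/mol in electronic energy above the minimum at the reactant end of the path at B3LYP-D3(BJ)/def2-SVP in the gas phase. A sceptic asks whether a second method on the same geometry tells of a different height; there the result is a barrier of 89.3 kcal/mol in electronic energy above the minimum at the reactant end of the path at ωB97M-V/def2-TZVP//B3LYP-D3(BJ)/def2-SVP in the gas phase.

The question of sequence remains, and it concerns the carbon-carbon bond against the hydrogen's new bond. Computed bond orders settle it: along the path C3-C2 changes before C2-H3. The hydrogen's old bond can be asked about in the same way, and along the path C3-H3 lags behind C3-C2.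

What is left to check is the far end of the stretch. There the matter to look at is whether the former H3 belongs to C2, and what remains between C3 and its two former partners. The optimised path shows that 100% into the stretch of the path in which the bonds change, the electronic energy at B3LYP-D3(BJ)/def2-SVP in the gas phase stands at 66.9 kcal/mol above the minimum at the reactant end of the path; C2-H3 is 1.12 Å long (bond order 0.83), C3-H3 is 1.99 Å long (0.07), C3-C2 is 2.84 Å long (0.05).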